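Read the groups around the reacting atoms off this drawing, a secondary alcohol at one end and a carboxylic acid at the other: `C[CH:1](C(O)(O)[C:7](O)=[O:6])[OH:5]>>C[C:1](C(O)(O)[CH:7](O)[OH:6])=[O:5]`. The steps classed with this one are steps that start from one molecule, taken from two public data sets and computed anew; they share one pattern of bonds with it: a carbon-hydrogen bond forms, a hydrogen-oxygen bond forms, a carbon-hydrogen bond breaks, a hydrogen-oxygen bond breaks, a carbon-oxygen single bond becomes a double bond and a carbon-oxygen double bond becomes a single bond. The class takes in which changing bonds share an atom and leaves out all else in a structure; in size the members go up to 10 non-hydrogen atoms.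

What does C1 carry in the reactant, `C[CH:1]([OH:5])C(O)(O)[C:7](=[O:6])O`? It bears a methyl group, H1 and the hydroxyl group O5-H5, and its remaining bond runs to a central carbon that holds two hydroxyl groups of its own. And what about C7? It is the carboxyl carbon, with its double bond to O6 and a hydroxyl group, and it is joined to that same central carbon, so one carbon separates C1 from C7. Which bonds change? On the alcohol side, C1-H1 breaks and O5-H5 breaks. On the acid side, C7-H1 forms and O6-H5 forms. C1-O5 rises to a double bond, and C7-O6 drops to a single bond. At the saddle point the reacting atoms form a ring of six atoms: C1, H1, C7, O6, H5 and O5. The product, `C[C:1](=[O:5])C(O)(O)[CH:7](O)[OH:6]`, is a ketone at C1, and C7 now carries a hydrogen and two hydroxyl groups.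

The two barriers are taken from the minimum at the reactant end of the path; one level serves throughout, B3LYP-D3(BJ)/def2-SVP in the gas phase, for geometries and harmonic frequencies too; in this class one molecule passes through the saddle point. The energy that vibrations keep at absolute zero, the zero-point energy, differs between starting point and saddle point: that difference is added to the electronic barrier. This step has an electronic barrier of 67.0 kcal/mol; with zero-point energy it stands at 61.0 kcal/mol: a correction of -6.0 kcal/mol. In the 76 steps counted for this class the median correction is -4.2 kcal/mol, four in five from -5.1 kcal/mol to -3.3 kcal/mol; this step's correction lies under that range. Taking 4.2 kcal/mol off the electronic barrier of each of these steps gave the one with zero-point energy to within 0.9 kcal/mol in at least four cases in five: the margin to keep. For this step the median correction gives 62.8 kcal/mol, the computed barrier 61.0 kcal/mol: a gap of 1.8 kcal/mol, outside the margin.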